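The bonds to be made and broken in this step are named by the atom labels of the reaction as drawn: `CC[CH:6]=[C:4]=O.FC(F)(F)C=[C:1]=[O:2]>>CC[C@H:6]1[C:4](=O)[O:2]/[C:1]1=C/C(F)(F)F`. As drawn, from left to right, this step is a [2+2] cycloaddition of two ketenes to a 4-alkylidene beta-lactone (the diketene type). The left side holds two molecules. In the ketene `CC[CH:6]=[C:4]=O`, the terminal carbon C6 carries an ethyl group and one hydrogen, and C4 is the central ketene carbon. In the ketene `FC(F)(F)C=[C:1]=[O:2]`, C1 is the central carbon and O2 its oxygen, and the terminal carbon carries a trifluoromethyl group and one hydrogen. Two bonds form. The new bond C6-C1 links the ethyl-bearing carbon to the central carbon of the trifluoromethyl ketene. The new bond C4-O2 links the central carbon of the ethyl ketene to the oxygen of the trifluoromethyl ketene. Neither of the two old bonds between these atoms is lost outright: C6-C4 drops to a single bond, and C1-O2 drops to a single bond. The right side holds one molecule, `CC[C@H:6]1[C:4](=O)[O:2]/[C:1]1=C/C(F)(F)F`, with a four-membered ring. The unlabelled oxygen on C4 stands outside the ring as a carbonyl oxygen. C1 bears an exocyclic carbon-carbon double bond, across which the trifluoromethyl group is drawn trans to O2. C6 is a stereocentre of one drawn configuration. A single level serves throughout, B3LYP-D3(BJ)/def2-SVP in the gas phase, for geometries and harmonic frequencies too; a reaction energy here is the product side's energy less the reactant side's, taken between the separate, relaxed molecules of the two sides; throughout this class two molecules become one. This step has an electronic reaction energy of -33.1 kcal/mol; with zero-point energy it stands at -28.8 kcal/mol: a correction of +4.3 kcal/mol. Zero-point energy is what vibrations hold even at absolute zero; one molecule made from two has more vibrations than the two had together. Across all classes, over 22,029 computed steps in which two molecules become one (none larger than 28 non-hydrogen atoms), the middle one of the corrections is +4.5 kcal/mol; four in five stay between +3.4 kcal/mol and +5.6 kcal/mol; a step of an unknown class can go by this: add 4.5 kcal/mol to its electronic reaction energy, give or take 1.1 kcal/mol. That margin comes from the classes counted, most of them cycloadditions, and holds less often outside them. Among 134 counted steps of this class the median correction is +4.1 kcal/mol; +3.8 kcal/mol to +4.7 kcal/mol holds four in five; this step lies inside that range. To estimate the reaction energy with zero-point energy of a further step of this class, add 4.1 kcal/mol to its electronic reaction energy and allow 0.6 kcal/mol, that range's farthest reach from its median; the two margins come from how far the corrections scatter; the error of the level itself is in neither. Worked on this step, the rule by the count of molecules gives -28.6 kcal/mol; computed: -28.8 kcal/mol; 0.2 kcal/mol apart, inside the count's margin of 1.1 kcal/mol. With the class's median instead, -33.1 kcal/mol plus 4.1 kcal/mol makes -29.0 kcal/mol, 0.2 kcal/mol away from the computed -28.8 kcal/mol, inside the class's margin of 0.6 kcal/mol; here the two rules come equally near.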